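`C=[C:5]([O:7]O)[CH2:8][C:9](=O)O`

C9-O7 has to form, and C8-C9 and C5-O7 have to break, in `C=[C:5]([O:7]O)[CH2:8][C:9](=O)O>>C=[C:5]=[CH2:8].O=[C:9](O)[O:7]O`: what does this step do to its one reactant, and what does its barrier say for a further step of its like?

A carbon-oxygen bond forms, a carbon-carbon bond breaks, a carbon-oxygen bond breaks and a carbon-carbon single bond becomes a double bond: this step and the other members of its class, steps that start from one molecule, taken from two public data sets and computed anew, share this pattern of bonds. Membership goes by the changing bonds and by which of them share an atom, not by what else the molecule bears; the largest member has 10 non-hydrogen atoms.

The reactant is a single open-chain molecule. C5 carries three substituents: a methylene end through a double bond, the hydroperoxy group through O7, and the methylene carbon C8 through a single bond. C8 links C5 to C9, the carbon of a carboxylic acid group, which bears a carbonyl oxygen and a hydroxyl group. O7 is joined to C5 and to the terminal oxygen of the hydroperoxy group. C9 and O7 stand three bonds apart in the drawing, along the chain C9, C8, C5, O7. In the step, C9 parts from C8 and takes O7 from C5. At the saddle point, C5, C8, C9 and O7 form a ring of four atoms. Two molecules come out. C8-C5 rises to a double bond in an allene, where C5 now bears two double bonds, one to C8 and one to the methylene end, and C8 is a methylene end as well. C9-O7 is the new bond of the second product, whose C9 bears the carbonyl oxygen, the hydroxyl group and O7.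

Measured from the minimum at the reactant end of the path, the two barriers share one level, B3LYP-D3(BJ)/def2-SVP, which also gave geometries and harmonic frequencies; the gas counts as ideal, 1 atm, 298.15 K; in this class one molecule passes through the saddle point. A Gibbs free energy of activation adds to the electronic barrier the changes in zero-point energy, thermal enthalpy and, times minus the temperature, entropy. This step's barrier is 76.7 kcal/mol in electronic energy and 73.5 kcal/mol in free energy: a correction of -3.2 kcal/mol. 325 of this class's steps give a median correction of -2.8 kcal/mol; their middle four fifths span -4.6 kcal/mol to -1.5 kcal/mol; the step told here lies inside that range. A margin of 1.8 kcal/mol around the electronic barrier less 2.8 kcal/mol took in at least four in five of these steps: keep it for a further step. Here: 73.9 kcal/mol with the median correction, 73.5 kcal/mol by the calculation: 0.4 kcal/mol apart, inside the margin.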